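Start with what sits on the reacting atoms in `O=[C:3]=[CH:2]Br` and `FC(F)[CH:7]=[O:1]`. You see that C2 carries a bromine and one hydrogen, and that it is doubly bonded to C3, which also has a doubly bonded oxygen. C7 is the aldehyde carbon: it carries the difluoromethyl group and one hydrogen, and its double bond goes to O1.

Now look at the product, `O=[C:3]1[C@H:2](Br)[C@H:7](C(F)F)[O:1]1`. What has to change? Two bonds form, C2-C7 and C3-O1, and a ring of four atoms closes: C2, C3, O1 and C7. In the same step, C2-C3 drops to a single bond, and so does C7-O1. Does anything leave? Nothing does: the bromine stays on C2, the difluoromethyl group stays on C7, and every atom of both molecules ends up in the product.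

The saddle point of this step and the minima on both sides were optimised at B3LYP-D3(BJ)/def2-SVP. Two further levels are single points on those geometries, B3LYP/6-31G(d) and ωB97X-D/def2-SVP. Read their names against the geometry's own: the first has another basis set, the second the same basis set with another functional.

So what is open for you? How high is the barrier? What does each single point give, and what is its shift? Before any energy, one convention: barriers are counted from the separated molecules; unless something else is named they are given in electronic energy, in the gas phase, at B3LYP-D3(BJ)/def2-SVP.

How high is the step, then? The calculation gives a 14.5 kcal/mol barrier in electronic energy above the separated molecules at B3LYP-D3(BJ)/def2-SVP in the gas phase. For the whole step, you have a reaction energy of -38.9 kcal/mol in electronic energy between the separate, relaxed molecules of the two sides at B3LYP-D3(BJ)/def2-SVP in the gas phase.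

Now take the first single point. Here you get a 17.9 kcal/mol barrier in electronic energy above the separated molecules at B3LYP/6-31G(d)//B3LYP-D3(BJ)/def2-SVP in the gas phase. And the whole step? It comes out as a reaction energy of -35.2 kcal/mol in electronic energy between the separate, relaxed molecules of the two sides at B3LYP/6-31G(d)//B3LYP-D3(BJ)/def2-SVP in the gas phase. What is the shift? In electronic energy in the gas phase, the change from B3LYP-D3(BJ)/def2-SVP to B3LYP/6-31G(d)//B3LYP-D3(BJ)/def2-SVP raises the barrier, counted from the separated molecules, by 3.4 kcal/mol.

On to the second single point, with the same structures beneath it. Its result for the saddle point is a 19.0 kcal/mol barrier in electronic energy above the separated molecules at ωB97X-D/def2-SVP//B3LYP-D3(BJ)/def2-SVP in the gas phase. The whole step stands at a reaction energy of -43.1 kcal/mol in electronic energy between the separate, relaxed molecules of the two sides at ωB97X-D/def2-SVP//B3LYP-D3(BJ)/def2-SVP in the gas phase. And the shift this time? In electronic energy in the gas phase, the change from B3LYP-D3(BJ)/def2-SVP to ωB97X-D/def2-SVP//B3LYP-D3(BJ)/def2-SVP raises the barrier, counted from the separated molecules, by 4.5 kcal/mol.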